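In `COc1ccccc1[C:1]1=[CH:8][C@@H:5](C)[C:7](=[O:9])[CH2:4]1>>COc1ccccc1[C:1](/[CH:8]=[CH:5]\C)=[CH2:4].[C-:7]#[O+:9]`, the carbonyl carbon C7 stands between C5, which carries a methyl group and one hydrogen, and C4, a methylene carbon. Next to C4 stands C1, which carries an ortho-methoxyphenyl group and is doubly bonded to C8, and C8 closes the ring to C5. As drawn, from left to right, this step is a cheletropic loss of carbon monoxide from a cyclic ketone to a diene. The reactant `COc1ccccc1[C:1]1=[CH:8][C@@H:5](C)[C:7](=[O:9])[CH2:4]1` has a five-membered ring that holds the ketone group and one carbon-carbon double bond, and its single stereocentre is C5. The product side holds two molecules. One is the open-chain diene `[CH2:4]=[C:1](/[CH:8]=[CH:5]\C)c1ccccc1OC`, with the ortho-methoxyphenyl group on its inner carbon C1. The other is carbon monoxide, `[C-:7]#[O+:9]`, made up of C7 and O9, with a formal negative charge on C7 and a formal positive charge on O9. Two bonds break: C5-C7 and C4-C7. No bond on the product side joins two atoms that were unconnected in the reactant; what is new lies in the bond orders between atoms already joined. C1-C4 rises to a double bond, and C4 becomes the methylene end of the diene. C5-C8 rises to a double bond, drawn with C1 and the methyl group on the same side of it. C8-C1 drops to a single bond, the link between the two double bonds of the diene. C7-O9 is a double bond in the ketone and a triple bond in carbon monoxide. On the product side C5 is an alkene carbon, and the stereocentre is gone. Each reaction energy is taken between the separate, relaxed molecules of the two sides; all energies are electronic energies in the gas phase; only the level of the energy changes: the geometries are those of B3LYP-D3(BJ)/def2-SVP. For this step the calculation gives a reaction energy of 31.1 kcal/mol at B3LYP/def2-SVP and of 32.8 kcal/mol at B3LYP-D3(BJ)/def2-SVP, a shift of +1.7 kcal/mol. In this class, with 454 steps counted, the shift has its median at +3.7 kcal/mol; +2.7 kcal/mol to +4.2 kcal/mol holds eight of ten; this step, one of those counted, lies under that span. As to a further step of the class, its reaction energy at B3LYP/def2-SVP plus 3.7 kcal/mol stands for the one at B3LYP-D3(BJ)/def2-SVP; the margin is 1.0 kcal/mol (how far the span above reaches from its median); it is the shift's spread that the margin measures: how near either level comes to the true value is another matter. Applied to this step, the rule turns 31.1 kcal/mol into 34.8 kcal/mol (plus 3.7 kcal/mol), against 32.8 kcal/mol at B3LYP-D3(BJ)/def2-SVP, 2.0 kcal/mol away, outside the margin. On the same geometries the more reliable ωB97M-V/def2-TZVP gives this step a reaction energy of +27.4 kcal/mol.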